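Student: Which bonds change when this ketene meets this aldehyde, and what does the barrier come to?

Tutor: Start with what sits on the labelled atoms in the reaction as drawn: `O=[C:8]=[CH:1]F.CC(C)(C)C[CH:4]=[O:2]>>CC(C)(C)C[C@@H:4]1[C@H:1](F)[C:8](=O)[O:2]1`. The step drawn here, read from left to right, is a [2+2] cycloaddition of a ketene with a carbonyl compound to a beta-lactone.

In the ketene, `O=[C:8]=[CH:1]F`, C1 carries one fluorine and one hydrogen and is double-bonded to C8. C8 carries no hydrogen at all: its two double bonds go to C1 and to an oxygen that bears no label. The fluorine therefore stands directly on a reacting carbon.

In the aldehyde, `CC(C)(C)C[CH:4]=[O:2]`, C4 carries one hydrogen and is double-bonded to O2, and O2 carries nothing else. The remaining substituent on C4 is a methylene group, and that methylene is attached to a tert-butyl group. The quaternary carbon of the tert-butyl group has one atom between it and C4.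

Now the bonds. Two bonds form between the molecules. C1-C4 joins the fluorine-bearing carbon of the ketene to the carbonyl carbon of the aldehyde, and C8-O2 joins the other ketene carbon to the aldehyde's oxygen. In the same step, C1-C8 drops to a single bond, and C4-O2 drops to a single bond. No bond breaks outright, and every atom of both molecules stays in the product.

What is new in the product, `CC(C)(C)C[C@H:4]1[O:2][C:8](=O)[C@H:1]1F`, is a four-membered ring of three carbons and one oxygen. C1 keeps its fluorine and hydrogen, C4 keeps its hydrogen and the methylene group, and both are drawn as stereocentres. C8 now has one double bond, to the unlabelled oxygen, and O2 is the ring oxygen.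

Counted from the separated molecules; in this class two molecules meet at the saddle point; all at B3LYP-D3(BJ)/def2-SVP in the gas phase, the geometries and harmonic frequencies too. Vibrations keep half a quantum each even at absolute zero: the zero-point energy; its change on the way to the saddle point goes into the barrier. 12.8 kcal/mol in electronic energy, 14.7 kcal/mol with zero-point energy: a correction of +1.9 kcal/mol. Over 380 counted reactions of the class: a median of +1.6 kcal/mol, +1.2 kcal/mol to +1.9 kcal/mol for four in five. For a further reaction of the class: its electronic barrier plus 1.6 kcal/mol, margin 0.4 kcal/mol: enough in at least four of five counted reactions. This reaction's own sum, 14.4 kcal/mol, misses the computed 14.7 kcal/mol by 0.3 kcal/mol: inside the margin.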